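Take the reaction as you see it drawn: `[BH3-:9][NH3+:5].CC(C)(C)[C:6](c1ncco1)=[O:4]>>[BH2:9][NH2:5].CC(C)(C)[C@H:6](c1ncco1)[OH:4]`. The step drawn here, read from left to right, is a transfer of two hydrogens from an amine borane to a carbonyl group. What sits on the carbonyl carbon C6? You find a tert-butyl group on one side and an oxazole ring on the other, and that five-membered ring joins C6 through its carbon between the ring nitrogen and the ring oxygen. What about the other molecule? It is ammonia borane: B9 is bonded to N5, each carries three hydrogens, and the drawing puts a formal minus charge on B9 and a formal plus charge on N5. Which hydrogens move? H9 passes from B9 to C6, as B9-H9 breaks and H9-C6 forms. H5 passes from N5 to O4, as H5-N5 breaks and H5-O4 forms. The C6-O4 bond drops to a single bond. What do you have at the end? O4 is a hydroxyl oxygen, and C6 is a stereocentre bearing the former H9, O4, the tert-butyl group and the ring. B9 and N5 have two hydrogens each and no formal charges. Nothing was optimised in a solvent model: the gas-phase geometries are kept, and the energy in such a model is computed on them as they are; a barrier is counted from the separated molecules; every barrier here is an electronic energy at B3LYP-D3(BJ)/def2-SVP. This step's barrier is 9.5 kcal/mol in a conductor-like polarizable continuum model of acetonitrile and 11.1 kcal/mol in the SMD (solvation model based on density) continuum model of acetonitrile, a shift of +1.6 kcal/mol with the change of model. In the class as counted, 292 steps, the barrier shifts by a median of +1.4 kcal/mol, in eight of ten steps by +1.1 kcal/mol to +1.6 kcal/mol; this step belongs to those counted and lies at the upper edge of that span. When a further step of the class is taken up, the class's rule gives that step's barrier in the SMD model of acetonitrile as the one in the conductor-like model of acetonitrile plus 1.4 kcal/mol; the margin that goes with the estimate is 0.3 kcal/mol (so far does the span reach from its median); the margin is on the shift alone, not on how true either model is. Carried out on this step, the rule gives 9.5 kcal/mol plus 1.4 kcal/mol, that is 10.9 kcal/mol; in the SMD model of acetonitrile the calculation finds 11.1 kcal/mol; the gap, 0.2 kcal/mol, lies inside the margin; had nothing been added, 1.6 kcal/mol would lie between the two.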